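Look at which groups sit on the reacting atoms in this step: `CC(=O)O/[CH:5]=[CH:2]/[CH:6]=[CH2:8].O=C[C:1](Cl)=[CH2:4]>>CC(=O)O[C@H:5]1[CH:2]=[CH:6][CH2:8][CH2:4][C@@:1]1(Cl)C=O`. In the left-hand molecule, C5 carries the ester oxygen, and C8 is a bare methylene end. In the other partner, C1 carries both a chlorine and the formyl group, and C4 is a methylene end. The step drawn here, read from left to right, is a Diels-Alder reaction.

What must change, then? You can read it off the drawing. C8-C4 forms and C5-C1 forms, and these two new bonds close a ring of six atoms. C6-C2 rises to a double bond, while C8-C6, C2-C5 and C4-C1 each drop to a single bond. The saddle point we follow is the endo one.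

What should you anticipate from these structures alone? The forecaster reasoned that the oxygen on C5 would push density into the diene. It expected the formyl group and the chlorine on C1 to pull density out of the other partner. That pairing should keep the barrier down. The forecaster thought the chlorine on C1 would get in the way of the new C5-C1 bond. For the overall energy, the forecaster reasoned that trading two pi bonds for two new single bonds should release a great deal of energy. It expected the new quaternary carbon at C1 and the lost conjugation of the aldehyde to take back a little of that release.

Now to the numbers. From here on, energies are given in electronic energy at ωB97M-V/def2-TZVP//B3LYP-D3(BJ)/def2-SVP in the gas phase and a barrier is counted from the separated molecules, unless something else is named.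

How high is the climb? The calculation arrives at a 14.1 kcal/mol barrier above the separated molecules, in electronic energy at ωB97M-V/def2-TZVP//B3LYP-D3(BJ)/def2-SVP in the gas phase. The blind forecast of 17.0 kcal/mol for the barrier in electronic energy above the separated molecules at ωB97M-V/def2-TZVP//B3LYP-D3(BJ)/def2-SVP in the gas phase proved 2.9 kcal/mol too high.

But where do you start counting? The two partners can also sit together as a complex, and that gives you a second zero. Counted from there, the path has a 16.6 kcal/mol barrier above the complex of the two partners, in electronic energy at ωB97M-V/def2-TZVP//B3LYP-D3(BJ)/def2-SVP in the gas phase. Counted from the complex of the two partners the barrier in electronic energy at B3LYP-D3(BJ)/def2-SVP in the gas phase is 5.0 kcal/mol higher than counted from the separated molecules. Keep basis-set superposition in mind: with a double-zeta basis, partners that sit close use each other's basis functions, so the complex and the saddle point both come out a few kcal/mol too low relative to the separated molecules.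

Now keep the geometries fixed and change only the method of the energy. What do you get? The barrier in electronic energy above the separated molecules in the gas phase, always with the saddle point and the minima on both sides as optimised at B3LYP-D3(BJ)/def2-SVP, comes to 5.9 kcal/mol at B3LYP-D3(BJ)/def2-SVP, 10.4 kcal/mol at B3LYP-D3(BJ)/def2-TZVP, 10.9 kcal/mol at M06-2X/6-311+G(d,p), 9.9 kcal/mol at M06-2X/6-31G(d) and 14.1 kcal/mol at ωB97M-V/def2-TZVP.

Set each of these against the level of the geometry. From B3LYP-D3(BJ)/def2-SVP to B3LYP-D3(BJ)/def2-TZVP//B3LYP-D3(BJ)/def2-SVP the barrier, counted from the separated molecules, rises by 4.5 kcal/mol; both barriers are in electronic energy in the gas phase. Next, from B3LYP-D3(BJ)/def2-SVP to M06-2X/6-31G(d)//B3LYP-D3(BJ)/def2-SVP the barrier, counted from the separated molecules, rises by 4.0 kcal/mol; both barriers are in electronic energy in the gas phase. Likewise, from B3LYP-D3(BJ)/def2-SVP to M06-2X/6-311+G(d,p)//B3LYP-D3(BJ)/def2-SVP the barrier, counted from the separated molecules, rises by 5.0 kcal/mol; both barriers are in electronic energy in the gas phase.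

And the surroundings? At B3LYP-D3(BJ)/def2-SVP, in electronic energy, a conductor-like polarizable continuum model of toluene in place of the gas phase moves the barrier, counted from the separated molecules, by 0.3 kcal/mol: the two values count as about the same. Next, at B3LYP-D3(BJ)/def2-SVP, in electronic energy, the SMD (solvation model based on density) continuum model of toluene in place of the gas phase moves the barrier, counted from the separated molecules, by 0.6 kcal/mol: the two values count as about the same. Then, at B3LYP-D3(BJ)/def2-SVP, in electronic energy, a conductor-like polarizable continuum model of acetonitrile in place of the gas phase moves the barrier, counted from the separated molecules, by 0.6 kcal/mol: the two values count as about the same. Finally, at B3LYP-D3(BJ)/def2-SVP, in electronic energy, the SMD (solvation model based on density) continuum model of acetonitrile in place of the gas phase lowers the barrier, counted from the separated molecules, by 1.3 kcal/mol.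

Where does the step lead? The calculation reaches a reaction energy of -46.6 kcal/mol between the separate, relaxed molecules of the two sides, in electronic energy at ωB97M-V/def2-TZVP//B3LYP-D3(BJ)/def2-SVP in the gas phase. The blind forecast of -37.0 kcal/mol for the reaction energy in electronic energy between the separate, relaxed molecules of the two sides at ωB97M-V/def2-TZVP//B3LYP-D3(BJ)/def2-SVP in the gas phase proved 9.6 kcal/mol too high. The path shows a reaction energy of -44.2 kcal/mol between the minima at the two ends of the path, in electronic energy at ωB97M-V/def2-TZVP//B3LYP-D3(BJ)/def2-SVP in the gas phase. The same path also carries a reaction energy of -40.3 kcal/mol between the minima at the two ends of the path, in electronic energy at B3LYP-D3(BJ)/def2-SVP in the gas phase.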